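In `O=[C:4]=[C:5](F)F.FC(F)(F)[C:8]#[CH:1]>>O=[C:4]1[C:5](F)(F)[CH:1]=[C:8]1C(F)(F)F`, what has to happen to C5-C1, C4-C8, C5-C4 and C8-C1? As drawn, from left to right, this step is a [2+2] cycloaddition of a ketene with an alkyne to a cyclobutenone.

C5-C1 forms and C4-C8 forms: these are the two new bonds, and none breaks. C5-C4, drawn double in the ketene, drops to a single bond. C8-C1 is drawn triple in the alkyne and double in the product.

What do the reacting atoms carry at the start? `O=[C:4]=[C:5](F)F` is a ketene: C4 carries the oxygen through a double bond, and C5 carries two fluorine atoms. `[CH:1]#[C:8]C(F)(F)F` is a terminal alkyne: C1 carries one hydrogen, and C8 carries the trifluoromethyl group.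

What is new in the product? `O=[C:4]1[C:8](C(F)(F)F)=[CH:1][C:5]1(F)F` holds a ring of four carbons, C4, C5, C1 and C8. C4 is now a ketone carbon in that ring, with C8 as its new neighbour. C5, with its two fluorine atoms, is now a saturated ring carbon joined to C1.

The geometries come from B3LYP-D3(BJ)/def2-SVP; the barriers, electronic energies in the gas phase, count from the separated molecules. At M06-2X/def2-TZVP this step's barrier is 13.1 kcal/mol, at ωB97M-V/def2-TZVP 13.0 kcal/mol: a move by -0.1 kcal/mol. Of its class 73 steps are computed alike: for them that move has a median of -0.7 kcal/mol, and eight of ten lie between -1.5 kcal/mol and +0.1 kcal/mol: this step lies inside that span. A median move of -0.7 kcal/mol is less than the scatter around it: the allowance counts for more than the median; for a next step of this class computed alike, add the class's median to its barrier at M06-2X/def2-TZVP and allow 0.8 kcal/mol either way for the barrier at ωB97M-V/def2-TZVP: of the steps counted, eight of ten or more bear that out. Taken as it is, this step's barrier at M06-2X/def2-TZVP misses the one at ωB97M-V/def2-TZVP by 0.1 kcal/mol; adding the median gives 12.4 kcal/mol and leaves 0.6 kcal/mol: within the allowance; on this step the median added makes the miss larger, not smaller. The 73 steps counted include this step.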